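Look first at what sits on the reacting atoms in `C[C:8]#[N+:9][S-:6].CC[C:1](C=O)=[CH2:7]>>CC[C@:1]1(C=O)[S:6][N:9]=[C:8](C)[CH2:7]1`. In the small partner, C8 carries a methyl group and is bonded to N9, and N9 is bonded to S6, which bears the formal negative charge. In the other partner, C1 carries an ethyl group and an aldehyde group, and its double bond runs to C7, a bare methylene end. As drawn, from left to right, this step is a 1,3-dipolar cycloaddition of a nitrile sulfide to an alkene. Two bonds form, C8-C7 and S6-C1, while C7-C1 drops to a single bond and C8-N9 drops from a triple to a double bond. The product has a five-membered ring with the sulfur and the nitrogen bonded to each other.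

The forecaster reasoned that a nitrile sulfide was a fleeting, high-energy dipole and that the aldehyde group should ease the climb further. The forecaster judged that the ethyl and aldehyde groups would stand in the way of S6 only mildly. The forecaster reasoned that two pi bonds would give way to two sigma bonds and that one of those pi bonds sat in a weakly bound dipole. It expected the new ring to carry little tension.

How high is the climb? Unless something else is named, an energy here is an electronic energy at ωB97M-V/def2-TZVP on geometries from B3LYP-D3(BJ)/def2-SVP in the gas phase, and a barrier is counted from the separated molecules. The calculation finds a barrier of 7.9 kcal/mol in electronic energy above the separated molecules at ωB97M-V/def2-TZVP//B3LYP-D3(BJ)/def2-SVP in the gas phase. The blind forecast of 12.0 kcal/mol for the barrier in electronic energy above the separated molecules at ωB97M-V/def2-TZVP//B3LYP-D3(BJ)/def2-SVP in the gas phase came out 4.1 kcal/mol too high.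

Now the same saddle point in other kinds of energy. Zero-point energy brings a barrier of 8.7 kcal/mol in electronic energy with zero-point energy above the separated molecules at ωB97M-V/def2-TZVP//B3LYP-D3(BJ)/def2-SVP in the gas phase. Enthalpy comes next, with a barrier of 8.4 kcal/mol in enthalpy above the separated molecules at ωB97M-V/def2-TZVP//B3LYP-D3(BJ)/def2-SVP in the gas phase. Free energy brings a barrier of 20.0 kcal/mol in free energy (harmonic, 1 atm) above the separated molecules at ωB97M-V/def2-TZVP//B3LYP-D3(BJ)/def2-SVP in the gas phase. Going from electronic energy to free energy (harmonic, 1 atm) at B3LYP-D3(BJ)/def2-SVP in the gas phase raises the barrier, counted from the separated molecules, by 12.1 kcal/mol. Handling the low modes separately brings a barrier of 20.7 kcal/mol in free energy (low modes after Grimme, 1 atm) above the separated molecules at ωB97M-V/def2-TZVP//B3LYP-D3(BJ)/def2-SVP in the gas phase. The standard state of a free energy for dissolved molecules is a fixed concentration, counted in moles per litre, where the figures so far start from a fixed pressure. On that scale the calculation has a barrier of 18.1 kcal/mol in free energy (harmonic, 1 M) above the separated molecules at ωB97M-V/def2-TZVP//B3LYP-D3(BJ)/def2-SVP in the gas phase. Its low-mode counterpart is a barrier of 18.8 kcal/mol in free energy (low modes after Grimme, 1 M) above the separated molecules at ωB97M-V/def2-TZVP//B3LYP-D3(BJ)/def2-SVP in the gas phase.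

Now keep the geometries and change the level of theory. With the saddle point and the minima on both sides kept as optimised at B3LYP-D3(BJ)/def2-SVP, the barrier in electronic energy above the separated molecules in the gas phase comes to 2.2 kcal/mol at B3LYP-D3(BJ)/def2-SVP, 3.2 kcal/mol at B3LYP-D3(BJ)/6-31G(d), 7.8 kcal/mol at M06-2X/6-31G(d), 2.0 kcal/mol at PBE0-D3(BJ)/def2-SVP and 7.9 kcal/mol at ωB97M-V/def2-TZVP. Going from B3LYP-D3(BJ)/def2-SVP to M06-2X/6-31G(d)//B3LYP-D3(BJ)/def2-SVP, in electronic energy in the gas phase, raises the barrier, counted from the separated molecules, by 5.5 kcal/mol. Going from B3LYP-D3(BJ)/def2-SVP to PBE0-D3(BJ)/def2-SVP//B3LYP-D3(BJ)/def2-SVP, in electronic energy in the gas phase, moves the barrier, counted from the separated molecules, by 0.3 kcal/mol, which counts as about the same.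

That leaves the far side of the saddle point, the ring itself. The path ends with a reaction energy of -43.3 kcal/mol in electronic energy between the minima at the two ends of the path at ωB97M-V/def2-TZVP//B3LYP-D3(BJ)/def2-SVP in the gas phase. The geometry's own level has a reaction energy of -34.6 kcal/mol in electronic energy between the minima at the two ends of the path at B3LYP-D3(BJ)/def2-SVP in the gas phase. The separated molecules show a reaction energy of -48.7 kcal/mol in electronic energy between the separate, relaxed molecules of the two sides at ωB97M-V/def2-TZVP//B3LYP-D3(BJ)/def2-SVP in the gas phase. The blind forecast of -44.0 kcal/mol for the reaction energy in electronic energy between the separate, relaxed molecules of the two sides at ωB97M-V/def2-TZVP//B3LYP-D3(BJ)/def2-SVP in the gas phase came out 4.7 kcal/mol too high.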